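The bonds that have to be made and broken are read from the labelled reaction `[CH3:8][OH:4].C1CC([N:9]=[CH2:6])C1>>[CH2:8]=[O:4].C1CC([NH:9][CH3:6])C1`. As drawn, from left to right, this step is an uncatalysed transfer of two hydrogens from an alcohol to an imine. Two bonds form, H8-C6 and H4-N9, and two break, H8-C8 and O4-H4. The alcohol is methanol. Its carbon C8 carries three hydrogens, of which H8 is the one that leaves while the two unnamed hydrogens stay in place, and its oxygen O4 carries H4. The bond C8-O4 is the sole link between the two heavy atoms of this molecule. The imine has a double bond between N9 and C6. C6 is a methylene end: besides N9 it bears two unnamed hydrogens and no carbon group. N9 bears no hydrogen, and its remaining bond runs to one carbon of a cyclobutyl ring, a saturated ring of four carbons. This ring carries no other substituent, and none of its bonds changes between the two sides of the reaction. Both molecules are neutral as drawn, and the equation contains no third species. The two hydrogens travel between different pairs of atoms: H4 passes from oxygen O4 to nitrogen N9, and H8 passes from carbon C8 to carbon C6. The two atoms that give up a hydrogen are neighbours in the alcohol, and the two that receive one are the ends of the imine double bond. C8-O4 rises to a double bond, and C6-N9 drops to a single bond. The products are formaldehyde, which holds the new double bond, and a secondary amine, in which N9 now bears the former H4 and C6 has become a methyl group through the former H8. Geometries from B3LYP-D3(BJ)/def2-SVP; on them electronic energies in the gas phase, barriers from the separated molecules. 29.2 kcal/mol at M06-2X/def2-TZVP, 29.3 kcal/mol at ωB97M-V/def2-TZVP: this step's barrier moves by +0.1 kcal/mol between the two. Its class, 76 steps computed alike, has a median of -0.2 kcal/mol for that change, with eight of ten from -0.6 kcal/mol to +0.1 kcal/mol: this step lies at the upper edge of that span. The class's median move, -0.2 kcal/mol, is small: what counts on a next step of this class computed alike is the allowance: the barrier at M06-2X/def2-TZVP with the median added came within 0.4 kcal/mol of the barrier at ωB97M-V/def2-TZVP in eight of ten or more of these steps. On this step itself 29.2 kcal/mol with the median added gives 29.0 kcal/mol, 0.3 kcal/mol from the 29.3 kcal/mol at ωB97M-V/def2-TZVP: within that allowance; with nothing added the two barriers lie 0.1 kcal/mol apart; this step is itself among the 76 steps counted.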